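Start with me at the reactant end of the path, where every bond stands as drawn on the left of this scheme: `CC(C)(C)c1cc[c:2]([N:8]=[N+:4]=[N-:6])[n:1]c1>>CC(C)(C)c1cc[c:2]2[n:8][n:4][n:6][n:1]2c1`. The step drawn here, read from left to right, is an azide-tetrazole ring closure.

Read the left side first. You have a six-membered ring with one nitrogen in it, and that ring nitrogen is N1. Next to N1 sits C2, and C2 carries a chain of three nitrogens. N8 is joined to C2, N4 stands in the middle with a formal plus charge, and N6 at the end of the chain has a formal minus charge. A tert-butyl group sits on the ring carbon opposite C2. The drawing has C2-N8 as a single bond and N4-N6 as a double bond.

Now the right side. Count the atoms and you find the same ones: four nitrogens on each side of the arrow, and nothing enters or leaves. The tert-butyl group keeps its place. The product has a five-membered ring fused to the six-membered one, and it carries no formal charges. The atoms of the new ring are C2, N8, N4, N6 and N1.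

What has to happen, then? Compare the neighbours. N1 has two bonded neighbours on the left and three on the right, and N6 has one on the left and two on the right. So N1-N6 forms, and it is the one new bond of the step. No bond breaks. Two further bonds belong on your list. Bond orders are Wiberg bond orders in the IAO basis. In those terms the order of C2-N8 goes up and the order of N4-N6 goes down.

What is open? Does the path run in one stage or in several? Where on it does the transition state lie? How high is the climb? And how do the two ends of the path compare in energy? From here on you need energies. Unless something else is named, an energy here is an electronic energy at B3LYP-D3(BJ)/def2-SVP in the gas phase, and a barrier is counted from the minimum at the reactant end of the path.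

Take the question of stages first. The path runs in one stage.

Now walk along that path and look for its summit. Where is it? The transition state comes at 47% of the stretch of the path in which the bonds change. The gap between N1 and N6 is what to look at there: 47% into the stretch of the path in which the bonds change, the electronic energy at B3LYP-D3(BJ)/def2-SVP in the gas phase stands at 20.0 kcal/mol above the minimum at the reactant end of the path; N1-N6 is 1.99 Å long (bond order 0.44).

How high is the climb, counted as a barrier? The calculation puts it as a barrier in electronic energy above the minimum at the reactant end of the path at B3LYP-D3(BJ)/def2-SVP in the gas phase that comes to 20.0 kcal/mol. Beside it stands a barrier in electronic energy above the minimum at the reactant end of the path at ωB97M-V/def2-TZVP//B3LYP-D3(BJ)/def2-SVP in the gas phase that comes to 19.6 kcal/mol.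

And how does the summit rank by the progress of the bonds? Judged by how far the bond changes have come, the transition state is early.

Now cross the summit and keep your eye on the same two nitrogens, N1 and N6: 97% into the stretch of the path in which the bonds change, the electronic energy at B3LYP-D3(BJ)/def2-SVP in the gas phase stands at 5.2 kcal/mol above the minimum at the reactant end of the path; N1-N6 is 1.44 Å long (bond order 1.10). At 97% of that stretch the path is not yet at its end: the energy there lies 5.1 kcal/mol above the minimum at the product end of the path. The calculation gives a reaction energy of 0.1 kcal/mol in electronic energy between the minima at the two ends of the path at B3LYP-D3(BJ)/def2-SVP in the gas phase. With the geometries unchanged, a better level, ωB97M-V/def2-TZVP, gives this step a reaction energy of -5.8 kcal/mol. In electronic energy the step is therefore downhill, not uphill.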